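Between the two sides of `CC(=O)/[CH:6]=[N+:2](/C)[O-:5].c1cncc([C:8]#[CH:9])c1>>CC(=O)[C@H:6]1[N:2](C)[O:5][CH:9]=[C:8]1c1cccnc1`, two bonds have to be made: C6-C8 and O5-C9. No bond has to be broken outright. C6-N2 drops to a single bond, and C8-C9, drawn triple on the left, stands double in the product. As drawn, from left to right, this step is a 1,3-dipolar cycloaddition of a nitrone to an alkyne.

On the left, C6 carries the carbonyl group and a hydrogen, N2 carries a methyl group and the formal positive charge, and O5 carries the formal negative charge. C8 bears the pyridine ring and C9 bears a hydrogen. Each new bond joins one end of the chain C6, N2, O5 to one carbon of the triple bond: C6 goes to the carbon with the pyridine ring, O5 to the carbon with the hydrogen. In the product the formal charges are gone, and C6, N2, O5, C9 and C8 make up a ring of five atoms. C6 there has four different neighbours.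

The saddle point of this step and the minima on both sides were optimised at B3LYP-D3(BJ)/def2-SVP in the gas phase. At that saddle point the reacting atoms form a ring of five atoms, and the carbonyl group is s-trans to the reacting C6-N2 double bond. Every other level named below is a single point on those structures, and these levels are taken one functional after another, with one basis set after another within a functional. How high does the saddle point stand above the separated molecules? What does each further level give for it, and how far does each value lie from the first? What follows is electronic energy at B3LYP-D3(BJ)/def2-SVP in the gas phase, with each barrier counted from the separated molecules, wherever nothing else is named.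

The step has a barrier of 8.0 kcal/mol above the separated molecules, in electronic energy at B3LYP-D3(BJ)/def2-SVP in the gas phase. Taken through the same structures, the calculation next returns a barrier of 17.4 kcal/mol above the separated molecules, in electronic energy at B3LYP/def2-SVP//B3LYP-D3(BJ)/def2-SVP in the gas phase. The following single point yields a barrier of 6.6 kcal/mol above the separated molecules, in electronic energy at PBE0-D3(BJ)/def2-SVP//B3LYP-D3(BJ)/def2-SVP in the gas phase. Then comes a barrier of 10.7 kcal/mol above the separated molecules, in electronic energy at ωB97X-D/def2-SVP//B3LYP-D3(BJ)/def2-SVP in the gas phase. A change of basis set brings a barrier of 13.7 kcal/mol above the separated molecules, in electronic energy at ωB97X-D/6-311+G(d,p)//B3LYP-D3(BJ)/def2-SVP in the gas phase. The line closes with a barrier of 9.3 kcal/mol above the separated molecules, in electronic energy at M06-2X/6-31G(d)//B3LYP-D3(BJ)/def2-SVP in the gas phase.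

What, then, separates the two ends of the step, with each side relaxed on its own? The step comes with a -48.6 kcal/mol reaction energy between the separate, relaxed molecules of the two sides, in electronic energy at B3LYP-D3(BJ)/def2-SVP in the gas phase. The next entry is a -40.0 kcal/mol reaction energy between the separate, relaxed molecules of the two sides, in electronic energy at B3LYP/def2-SVP//B3LYP-D3(BJ)/def2-SVP in the gas phase. The same two ends carry a -56.1 kcal/mol reaction energy between the separate, relaxed molecules of the two sides, in electronic energy at PBE0-D3(BJ)/def2-SVP//B3LYP-D3(BJ)/def2-SVP in the gas phase. Then comes a -54.5 kcal/mol reaction energy between the separate, relaxed molecules of the two sides, in electronic energy at ωB97X-D/def2-SVP//B3LYP-D3(BJ)/def2-SVP in the gas phase. The change of basis set brings a -48.2 kcal/mol reaction energy between the separate, relaxed molecules of the two sides, in electronic energy at ωB97X-D/6-311+G(d,p)//B3LYP-D3(BJ)/def2-SVP in the gas phase. The line closes with a -54.7 kcal/mol reaction energy between the separate, relaxed molecules of the two sides, in electronic energy at M06-2X/6-31G(d)//B3LYP-D3(BJ)/def2-SVP in the gas phase.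

How far does each barrier lie from the value at the level of the optimisation? The levels come in the same order as before. Going from B3LYP-D3(BJ)/def2-SVP to B3LYP/def2-SVP//B3LYP-D3(BJ)/def2-SVP, in electronic energy in the gas phase, raises the barrier, counted from the separated molecules, by 9.4 kcal/mol. Next, going from B3LYP-D3(BJ)/def2-SVP to PBE0-D3(BJ)/def2-SVP//B3LYP-D3(BJ)/def2-SVP, in electronic energy in the gas phase, lowers the barrier, counted from the separated molecules, by 1.4 kcal/mol. In the following case, going from B3LYP-D3(BJ)/def2-SVP to ωB97X-D/def2-SVP//B3LYP-D3(BJ)/def2-SVP, in electronic energy in the gas phase, raises the barrier, counted from the separated molecules, by 2.7 kcal/mol. With the change of basis set, going from B3LYP-D3(BJ)/def2-SVP to ωB97X-D/6-311+G(d,p)//B3LYP-D3(BJ)/def2-SVP, in electronic energy in the gas phase, raises the barrier, counted from the separated molecules, by 5.7 kcal/mol. Finally, going from B3LYP-D3(BJ)/def2-SVP to M06-2X/6-31G(d)//B3LYP-D3(BJ)/def2-SVP, in electronic energy in the gas phase, raises the barrier, counted from the separated molecules, by 1.3 kcal/mol.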